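For the step `[CH:4](=[CH2:9])COc1c(F)ccc([c:2]1)CNC(c1nc(cc(c1)-c1nn(C[C@H]2CC[C@@H](CC2)C(O)=O)nn1)C)=O>>O=C(NCc1[c:2]2c(c(cc1)F)OC[C@@H:4]2[CH2:9])c1nc(C)cc(c1)-c1nnn(C[C@H]2CC[C@@H](CC2)C(=O)O)n1`, which bonds change, what does the transition state look like, and how high is the barrier?

C4-C2 forms, C9-C4 becomes a single bond, and no drawn bond breaks. In the reactant, C2 is the aryl carbon with the open valence. C4 and C9 are the two alkene carbons of the allyl group: C9 is the terminal one, and C4 is bonded to the methylene carbon on the ether oxygen. In the product, the open valence stands on C9. As drawn, the step is a closure of a five-membered ring by an aryl radical on an allyl group.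

The neighbours of C2 on the arene are the carbon bearing the ether oxygen and the carbon bearing the amidomethyl group. The fluorine stands on the other neighbour of the oxygen-bearing carbon. The ring that closes holds C2, C4, the methylene carbon, the ether oxygen and the aryl carbon bearing that oxygen. In the product, C4 carries one hydrogen and is a stereocentre.

Two questions are open at the saddle point: how long is the forming bond, and how far has C9-C4 moved from its length in the reactant? The optimised structures show C4-C2 at 2.32 Å at the saddle point and C4-C2 at 1.52 Å at the path's end. For the other bond, the computation finds C9-C4 of length 1.32 Å at the reactant end, C9-C4 at 1.35 Å at the transition state and C9-C4 at 1.49 Å at the product end of the path.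

How high is the step, and where does it finish? For the energies, barriers count from the starting minimum, as gas-phase electronic energy. A neural network potential named OrbMol v2 gave both geometries and energies. The step has a barrier of 3.7 kcal/mol. It comes with a -32.9 kcal/mol reaction energy between the path's two minima. The barrier belongs to a single initial conformer. The potential approximates ωB97M-V/def2-TZVPD.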